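`n1c[c:3]([C:6]([N:4]([C:2](C)(C(NCC=C)=O)C)[CH2:7]c2ccncc2)=[O:1])[cH:5]cc1` is case A. Begin at its alkene end, pass the methylene and the secondary amide, and you reach C2, which carries two methyl groups and N4. That nitrogen also holds C7, a methylene bearing a pyridine ring, and C6, the carbonyl carbon with O1, whose other neighbour C3 sits in a second pyridine ring. Now turn to `C1CC([NH:11][C:13]([C@H:14](c2cnccc2)[N:15]([CH2:10]c2ccccc2)[C:8](C#CC)=[O:12])=[O:9])CCC1`, case B. Here C8 holds O12, an alkyne carbon and N15. That nitrogen holds C10, a methylene bearing a benzene ring, and C14, which carries a pyridine ring and the amide carbon C13, whose nitrogen holds H11 and a cyclohexane ring. What is alike? C6-N4 and C8-N15 each join a carbonyl carbon to a nitrogen with a methylene on one flank and a carbon leading to a second amide on the other. What differs? The carbonyl carbon bears a ring in one and an alkyne in the other, and C2 holds two methyl groups where C14 holds a hydrogen and a ring. What moves?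

The step, each time, is a turn about the bond from carbon to nitrogen of a tertiary amide. Where do the figures come from? Both geometries and energies were obtained with OrbMol v2, a neural network potential. Now walk over the top. Barriers start from the first minimum, as gas-phase electronic energy. You face a climb of 10.9 kcal/mol to the saddle point for case A. A single starting conformer stands behind each barrier. The second minimum of case A sits 3.4 kcal/mol above the first, which leaves a barrier of 7.5 kcal/mol for the way back of case A. The side of O1 of case A is held by C2 at the outset and by C7 at the finish. The torsion angle O1-C6-N4-C2 of case A reads 83° at the top, against about 10° at the outset and about 180° at the finish. The dihedral angle O1-C6-N4-C7 of case A is about -150° at the outset, -73° at the top and about -15° at the finish. At the top both groups on N4 of case A lean toward O1, one on each face of the carbonyl plane. At the top C6-N4 of case A comes to 1.43 Å; it is 1.37 Å at the outset and 1.37 Å at the finish. The total of the bond angles around N4 of case A is 357° at the outset, about 355° at the top and 359° at the finish. C6-C3 of case A reads 1.49 Å at the top, against 1.50 Å at the outset and 1.50 Å at the finish. A turn about C6-C3 of case A comes with the motion: the twist about C6-C3 (zero when flat) of case A goes from about 50° at the outset to about 5° at the top and to about 85° at the finish.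

And the alkyne amide? It climbs to a saddle point 17.3 kcal/mol above the start for case B. The end of case B lies at 0.1 kcal/mol against the start, which counts as level. The side of O12 of case B is held by C14 at the outset and by C10 at the finish. The torsion O12-C8-N15-C10 of case B goes from about 165° at the outset to 82° at the top and to about 0° at the finish. At the outset the dihedral angle O12-C8-N15-C14 of case B is about -5°, at the top -83°, at the finish about -175°. At the top both groups on N15 of case B lean toward O12, one on each face of the carbonyl plane. C8-N15 of case B moves from 1.36 Å through 1.42 Å at the top to 1.37 Å. The sum of the three bond angles at N15 of case B moves from 359° through about 360° at the top to 360°. At the outset C8-O12 of case B is 1.22 Å, at the top 1.21 Å, at the finish 1.22 Å. What becomes of the amide hydrogen? The contact H11···O12 of case B moves from 1.9 Å through 2.0 Å at the top to 3.2 Å. A turn about C14-C13 of case B comes with the motion: the torsion angle N15-C14-C13-O9 of case B reads 158° at the top, against about 130° at the outset and about -170° at the finish.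

Each molecule has a single located saddle point here, and others may exist. Which barrier is the taller? Case A passes over a barrier 6.4 kcal/mol lower than that of case B. What does that gap tell you? These are different molecules, so a gap in barrier need not come from the axis alone. And what stands behind those energies? OrbMol v2 approximates ωB97M-V/def2-TZVPD.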